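`[H]/N=[C:2](\C)[CH:6](O)[C:9](=[O:1])[NH2:3]`

The reacting atoms form a ring of four: C2, C6, C9 and N3. In the reactant `[H]/N=[C:2](\C)[CH:6](O)[C:9](=[O:1])[NH2:3]` three sides of this ring are bonds already. C2, the imine carbon that carries the methyl group, is joined to C6, the carbon that bears the hydroxyl group and one hydrogen. C6 is joined to the amide carbon C9, and C9 holds both its oxygen O1 and the amino nitrogen N3. The fourth side, between N3 and C2, is open. The products are `O[CH:6]=[C:9]=[O:1]` and `[H]/N=[C:2](\C)[NH2:3]`. Reading the two sides against each other gives the list of changes. C2-N3 forms. C6-C2 breaks. C9-N3 breaks. The amino group thus moves from C9 to C2, and the molecule divides into two fragments: C6, C9 and O1 leave in one, C2 and N3 in the other. In the drawn structures C6-C9 rises to a double bond, so that C9 ends with a double bond on either side.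

Several things are open. Where on the path does the transition state lie? How high is the barrier? Does the amino nitrogen bind to C2 while it is still held by C9, or does it let go of C9 beforehand? To follow the bonds a convention is needed: the bond orders are of Wiberg's kind, in the IAO basis and the charges are IAO charges. For the energies, energies are given in electronic energy at B3LYP-D3(BJ)/def2-SVP in the gas phase, unless something else is named, and a barrier is counted from the minimum at the reactant end of the path.

The place to look at near the reactant end is the open side of the ring, and with it the two bonds that are to be given up. The calculation gives that at 24% of the stretch of the path in which the bonds change the electronic energy at B3LYP-D3(BJ)/def2-SVP in the gas phase is 69.0 kcal/mol above the minimum at the reactant end of the path, with C2-N3 at 1.78 Å (bond order 0.47), C6-C2 at 1.69 Å (0.79), C9-N3 at 1.49 Å (0.89).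

The top of the path is the next thing to locate. According to the calculation, the transition state comes at 36% of the stretch of the path in which the bonds change. By the same calculation, judged by how far the bond changes have come, the transition state is central. The climb to it comes out as a barrier of 76.0 kcal/mol in electronic energy above the minimum at the reactant end of the path at B3LYP-D3(BJ)/def2-SVP in the gas phase. A single-point energy on the same geometries gives a barrier of 75.8 kcal/mol in electronic energy above the minimum at the reactant end of the path at ωB97M-V/def2-TZVP//B3LYP-D3(BJ)/def2-SVP in the gas phase.

The question about the two bonds of the amino nitrogen can now be taken up. As for N3 and its two carbon partners, the calculation finds that along the path C2-N3 changes before C9-N3. Each of the two has its own midpoint: C2-N3 is half changed at 30% of the stretch of the path in which the bonds change, and C9-N3 is half changed at 56% of that stretch.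

What remains is the product end, where the matter of interest is the distance between the two fragments and the state of the new bond within the amidine fragment. There the calculation gives that at 100% of the stretch of the path in which the bonds change the electronic energy at B3LYP-D3(BJ)/def2-SVP in the gas phase is 47.8 kcal/mol above the minimum at the reactant end of the path, with C2-N3 at 1.38 Å (bond order 1.15), C6-C2 at 2.98 Å (0.01), C9-N3 at 2.37 Å (0.10).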